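`C[Si](C)(C)c1ccc(-[c:5]2[n:4][s:3][c:1](=O)[o:2]2)cc1`

Start with the ring, atom by atom. C5 carries the aryl group, a six-membered carbon ring with a trimethylsilyl group para to C5, and its ring neighbours are N4 and O2. C1 carries the carbonyl oxygen and stands between O2 and S3. S3 joins N4, and that closes a five-membered ring made of C1, O2, S3, N4 and C5. Three different heteroatoms sit in this ring: oxygen, sulfur and nitrogen. The starting material is `C[Si](C)(C)c1ccc(-c2nsc(=O)o2)cc1`, and the silicon group carries no label: it takes no part in the bonds that change.

The reaction as drawn is `C[Si](C)(C)c1ccc(-[c:5]2[n:4][s:3][c:1](=O)[o:2]2)cc1>>C[Si](C)(C)c1ccc([C:5]#[N+:4][S-:3])cc1.O=[C:1]=[O:2]`. Reading left to right, the ring comes apart into two molecules. One is carbon dioxide, built from C1, O2 and the carbonyl oxygen. The other is `C[Si](C)(C)c1ccc([C:5]#[N+:4][S-:3])cc1`, a nitrile sulfide that keeps the aryl group on C5 and is drawn as an open chain of C5, N4 and S3, with a positive charge on N4 and a negative charge on S3. Two ring bonds must break for this: C5-O2 and S3-C1. No new bond forms between atoms that were apart, since every bonded pair in the products is already bonded in the ring. The practical question is how high the barrier to this break-up stands.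

Each number in a solvent rests on single points at the gas-phase geometries, in electronic energy at B3LYP-D3(BJ)/def2-SVP, and is set against the gas phase; the barrier is counted from the minimum at the reactant end of the path; up to 0.5 kcal/mol counts as about the same. For the loss of carbon dioxide from `C[Si](C)(C)c1ccc(-[c:5]2[n:4][s:3][c:1](=O)[o:2]2)cc1` the calculation gives a barrier of 33.5 kcal/mol in the gas phase. The carbonyl oxygen stays bonded to C1 all the way from the ring to carbon dioxide. Acetonitrile lowers the barrier by 1.1 kcal/mol in the conductor-like model and lowers it by 1.4 kcal/mol in SMD. The aryl ring and its trimethylsilyl group come through the step unchanged as drawn. Toluene lowers the barrier by 0.5 kcal/mol in the conductor-like model and lowers it by 0.9 kcal/mol in SMD: the first counts as about the same as in the gas phase. In the drawn product S3 keeps a single bond, the one to N4. In the conductor-like model the barrier comes out 0.6 kcal/mol lower in acetonitrile than in toluene. Charges are IAO charges. The labelled atoms are C1, O2, S3, N4 and C5, the atoms of the ring as drawn, and at them C5-O2 and S3-C1 break, C1-O2 rises to a double bond and C5-N4 rises to a triple bond. The labelled atoms bear 0.19 e less charge, whatever its sign, at the transition state than at the reactant end of the path. In every 100 steps computed alike whose labelled atoms bear over 0.10 e less charge, signs aside, at the transition state, acetonitrile in the conductor-like model lowers the barrier in 31, raises it in 32 and leaves it about the same in 37: this step belongs to the 31 with the lower barrier; in SMD acetonitrile lowers this step's barrier. This step's gas-phase barrier is better taken from ωB97M-V/def2-TZVP, which on the same geometries gives 41.2 kcal/mol.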